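The bonds to be made and broken carry their atom labels in the step as drawn: `C[CH:1]([NH:9][CH:4]1CC1)[CH2:2]O>>C/[CH:1]=[NH+:9]\[C-:4]1CC1.O[CH3:2]`. A class means here the same pattern of bonds that form, break or change their order, between the same elements; its members are steps of two public data sets, computed anew.

The starting molecule, `C[CH:1]([CH2:2]O)[NH:9][CH:4]1CC1`, is an amino alcohol: a chain of three carbons with a hydroxyl group at one end and a secondary amine on the middle carbon. That middle carbon is C1, and it bears a methyl group, one hydrogen, N9 and C2. C2 is the methylene carbon that carries the hydroxyl group. N9 bears one hydrogen and is bonded to C1 and C4. The nitrogen's second carbon substituent is a cyclopropyl group, a ring of three carbons. The ring carbon bonded to N9 is C4, and H4 is the one hydrogen on it.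

One bond forms here, C2-H4. Two bonds break, C4-H4 and C1-C2. In the same step C1-N9 rises to a double bond. So H4 leaves the ring carbon and ends up on the carbon that is cut away from C1. The list of changes holds no bond of the hydroxyl group, the methyl group or the ring.

One neutral molecule gives two. The small one, `[CH3:2]O`, is methanol: C2 keeps its hydroxyl group and now bears the former H4 as its third hydrogen. The other, `C/[CH:1]=[NH+:9]\[C-:4]1CC1`, has the new double bond between C1 and N9, with a formal positive charge on N9. C4 now bears no hydrogen and carries a formal negative charge, and it is still part of the ring of three carbons.

Counted from the minimum at the reactant end of the path: electronic energies, gas phase, geometries from B3LYP-D3(BJ)/def2-SVP throughout. At M06-2X/def2-TZVP this step's barrier is 91.3 kcal/mol, at ωB97M-V/def2-TZVP 92.0 kcal/mol: a move by +0.7 kcal/mol. The class's own record, 48 steps computed alike: a median move of +0.3 kcal/mol, eight of ten from -0.4 kcal/mol to +1.1 kcal/mol: this step lies inside that span. The class's median move, +0.3 kcal/mol, is small: what counts on a next step of this class computed alike is the allowance: the barrier at M06-2X/def2-TZVP with the median added came within 0.8 kcal/mol of the barrier at ωB97M-V/def2-TZVP in eight of ten or more of these steps. For this step the sum is 91.6 kcal/mol and the barrier at ωB97M-V/def2-TZVP 92.0 kcal/mol: 0.4 kcal/mol apart, within the allowance; with nothing added the two barriers lie 0.7 kcal/mol apart; this step is one of the 48 steps counted.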